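`CC(C)(C)[C:4]#[CH:5].C[S:7][OH:6]`

What changes in this addition across the alkyne when the tert-butyl group is swapped for a trifluoromethyl group?

The single change is the group on C4, and everything else stays as it is. The tert-butyl member runs as `CC(C)(C)[C:4]#[CH:5].C[S:7][OH:6]>>CC(C)(C)/[CH:4]=[CH:5]/[S@:7](C)=[O:6]`, and the trifluoromethyl member starts from `[CH:5]#[C:4]C(F)(F)F` with the same partner, `C[S:7][OH:6]`. Read the drawing atom by atom. In the same step, C5-S7 forms, C4-H6 forms and O6-H6 breaks. The group sits directly on an atom that gains a bond, and C5, the neighbour of that atom, gains a bond as well.

Three things are open. How high is the barrier for each member? How far has each bond come at each transition state? Where does the charge sit on the reacting atoms?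

Before any energy, one convention: unless the sentence names something else, read every energy as electronic energy at ωB97M-V/def2-TZVP on geometries from B3LYP-D3(BJ)/def2-SVP in the gas phase and every barrier as measured from the separated molecules. Now the barrier. In the calculation, from the trifluoromethyl member to the tert-butyl member the barrier in electronic energy above the separated molecules at ωB97M-V/def2-TZVP//B3LYP-D3(BJ)/def2-SVP in the gas phase goes up by 6.7 kcal/mol, from 8.7 kcal/mol to 15.4 kcal/mol.

Next, the transition states. Here the bond orders are of Wiberg's kind, in the IAO basis and the charges are IAO charges, at B3LYP-D3(BJ)/def2-SVP.

The group stands on C4. The next bond to ask about is C4-H6, the bond that H6 makes to the carbon bearing the group. How far has it come? Computed at both saddle points, the share of its change in bond order that C4-H6 has made at the transition state of the trifluoromethyl member, 25%, is smaller than that at the transition state of the tert-butyl member, 37%. H6 arrives from O6, and O6-H6 is the bond to look at next. Here the share of its change in bond order that O6-H6 has made at the transition state of the tert-butyl member, 38%, is larger than that at the transition state of the trifluoromethyl member, 26%. How do these two bonds stand against each other within one member? At the transition state of the tert-butyl member, O6-H6 and C4-H6 are about equally far along, and at the transition state of the trifluoromethyl member, O6-H6 and C4-H6 are about equally far along.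

Then C5-S7, on the neighbouring carbon. The two members are about the same in the share of its change in bond order that C5-S7 has made and the charge on S7, all at the transition state. How does C5-S7 stand against the two bonds to H6? At the transition state of the trifluoromethyl member, C5-S7 is further along than C4-H6, and at the transition state of the trifluoromethyl member, C5-S7 is further along than O6-H6.

Where does the step end? At the products, the reaction energy in electronic energy between the separate, relaxed molecules of the two sides at ωB97M-V/def2-TZVP//B3LYP-D3(BJ)/def2-SVP in the gas phase for the trifluoromethyl member, -37.9 kcal/mol, is lower than that for the tert-butyl member, -30.8 kcal/mol.

Now the charges on the reacting atoms, one at a time. For C4, the carbon carrying the group, the charge on C4 at the transition state of the tert-butyl member, -0.17 e, is more positive than that at the transition state of the trifluoromethyl member, -0.24 e. For H6, the charge on H6 at the transition state of the trifluoromethyl member, 0.29 e, is more positive than that at the transition state of the tert-butyl member, 0.25 e. For O6, the charge on O6 at the transition state of the tert-butyl member, -0.67 e, is more negative than that at the transition state of the trifluoromethyl member, -0.64 e. For C5, the charge on C5 at the transition state of the tert-butyl member, -0.23 e, is more negative than that at the transition state of the trifluoromethyl member, -0.16 e.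

Does the charge on C5 at the transition state go along with the barrier here?

In this pair the lower barrier in electronic energy above the separated molecules at ωB97M-V/def2-TZVP//B3LYP-D3(BJ)/def2-SVP in the gas phase goes with the less negative charge on C5 at the transition state.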